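Picture somebody who sees only the two drawn molecules. The forecaster thought at once of a one-atom addition across a double bond. You can follow that reading on the structures themselves: `C=[C:4]=[CH2:6].N[C:7]#[C:2][OH:5]>>[H]/[O+:5]=[C-:2]\[C:7]1(N)[C:4](=C)[CH2:6]1`. One carbon of the alkyne, C7, bears the amino group, and its neighbour C2 bears the hydroxyl group. C7-C6 forms and C7-C4 forms, and a ring of three atoms closes. To fix the names, partner A is `N[C:7]#[C:2][OH:5]`, which bears C2, O5 and C7, and partner B is `C=[C:4]=[CH2:6]`, which bears C4 and C6.

How did the reasoning go on? The forecaster reasoned that the nitrogen lone pair would push electron density along the triple bond toward C2 and the oxygen. It thought that C7 would be left poor in electrons and would behave like a carbene centre. The allene double bond was expected to attack C7. The forecaster argued that two pi systems would have to be reorganised and that charge separation would develop in the product. From this it expected a barrier above that of a free carbene addition, yet it expected one below that of an ordinary thermal cycloaddition of two neutral partners.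

What about the two new bonds? The forecaster judged the terminal carbon C6 to be the open site where contact with C7 should come earliest. It expected the distance to C6 to be the short one, while the bond to the central carbon C4 should trail and still be long. On the place of the transition state along the path, the forecaster reasoned that donation from the amino group would steady positive character at C7. It concluded that the bonds would need to go a shorter way before the system commits, and it expected a saddle point about midway between the complex and the ring.

Now you turn to the calculation, geometry to begin with. At the saddle point the calculation gives a C7-C6 distance of 2.03 Å at the transition state; the forecast of 2.05 Å for C7-C6 was 0.02 Å too long, which counts as a hit. For the other contact the calculation gives a C7-C4 distance of 2.40 Å; the forecast of 2.45 Å for C7-C4 was 0.05 Å too long, which counts as a hit.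

How far have these bonds come? A word on terms is needed here: by bond order is meant the Wiberg bond order in the IAO basis, by charge the IAO charge. The calculation finds that C7-C6 has covered 42% of the way to its product bond order at the transition state, and that C7-C4 has covered 19% of the way to its product bond order. Over both, on average the two forming bonds stand at 31% of their change in bond order. On the place of the saddle point along the path: the blind forecast that the transition state would be central does not hold: the transition state is early.

Does charge pass between the molecules on the way? By the calculation, partner B has given up 0.14 e of charge at the transition state.

Then the energies, and you need a convention for them: what follows is electronic energy at B3LYP-D3(BJ)/def2-SVP in the gas phase wherever nothing else is named, with each barrier counted from the complex of the two partners. Where does the cost sit? Take each molecule alone and bend it into the shape it has at the saddle point. The calculation gives 38.1 kcal/mol of electronic energy to distort partner A into its transition-state shape at B3LYP-D3(BJ)/def2-SVP in the gas phase. For the allene it gives 2.5 kcal/mol of electronic energy to distort partner B into its transition-state shape at B3LYP-D3(BJ)/def2-SVP in the gas phase. What do the two bent molecules get back from meeting each other? The calculation gives an electronic interaction energy of -2.2 kcal/mol between the two distorted partners at the transition state at B3LYP-D3(BJ)/def2-SVP in the gas phase.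

How high is the climb itself? From the complex, the calculation gives a 42.5 kcal/mol barrier in electronic energy above the complex of the two partners at B3LYP-D3(BJ)/def2-SVP in the gas phase. On the height of the barrier: the blind forecast of 21.0 kcal/mol for the barrier in electronic energy above the complex of the two partners at B3LYP-D3(BJ)/def2-SVP in the gas phase was 21.5 kcal/mol too low.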